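Bonds to make and break in `O[C@H:5]1C[O:6][C:8]1=[O:2]>>[O+:2]#[C-:8].O[C@H:5]1C[O:6]1`: C5-O6 forms, C5-C8 breaks, O6-C8 breaks. The reactant is a four-membered ring of C5, O6, C8 and an unlabelled methylene carbon, with a hydroxyl group on C5 and the carbonyl oxygen O2 on C8. Take C8 out of that ring and its two neighbours, C5 and O6, have to join. What remains is a three-membered ring of C5, O6 and the methylene carbon, still carrying the hydroxyl group on C5: `O[C@H]1CO1`. C8 leaves with O2 as carbon monoxide, `[C-:8]#[O+:2]`. C8-O2 is drawn double in the reactant and triple in the product.

The saddle point and the minima on both sides were optimised at B3LYP-D3(BJ)/def2-SVP in the gas phase. At that saddle point, three of the four labelled atoms form a ring, and a bond that changes lies outside it. Every other level below is a single point on those structures. How high is the barrier to expelling C8? What does a change of level do to that number? Where do the two ends of the path lie relative to each other?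

Convention for these notes: what follows is electronic energy at B3LYP-D3(BJ)/def2-SVP in the gas phase wherever nothing else is named, with each barrier counted from the minimum at the reactant end of the path.

Shifts go down before barriers. For this step, at B3LYP-D3(BJ)/def2-SVP, in electronic energy, the D3(BJ) dispersion term moves the barrier, counted from the minimum at the reactant end of the path, by 0.4 kcal/mol, which counts as about the same. On this saddle point, set against B3LYP-D3(BJ)/def2-SVP, ωB97M-V/def2-TZVP//B3LYP-D3(BJ)/def2-SVP moves the barrier, counted from the minimum at the reactant end of the path, by 0.6 kcal/mol, which counts as about the same, both in electronic energy in the gas phase.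

Now the barriers, starting from the geometry's own level. From the calculation, the step has a barrier of 72.4 kcal/mol in electronic energy above the minimum at the reactant end of the path at B3LYP-D3(BJ)/def2-SVP in the gas phase. Taking the dispersion term away leaves the step with a barrier of 72.8 kcal/mol in electronic energy above the minimum at the reactant end of the path at B3LYP/def2-SVP//B3LYP-D3(BJ)/def2-SVP in the gas phase. The remaining single point assigns the step a barrier of 73.0 kcal/mol in electronic energy above the minimum at the reactant end of the path at ωB97M-V/def2-TZVP//B3LYP-D3(BJ)/def2-SVP in the gas phase.

Last question, the two ends of the path, in the same sequence of levels. The step carries a reaction energy in electronic energy between the minima at the two ends of the path at B3LYP-D3(BJ)/def2-SVP in the gas phase that comes to 25.0 kcal/mol. With the dispersion term taken away, the step has a reaction energy in electronic energy between the minima at the two ends of the path at B3LYP/def2-SVP//B3LYP-D3(BJ)/def2-SVP in the gas phase that comes to 24.0 kcal/mol. Finally, the calculation assigns a reaction energy in electronic energy between the minima at the two ends of the path at ωB97M-V/def2-TZVP//B3LYP-D3(BJ)/def2-SVP in the gas phase that comes to 20.0 kcal/mol.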